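In `c1ccc(-c2ccc([C:2]3=[CH:5][C:1](=[O:10])[C:4](=[O:9])[O:7]3)cc2)nc1>>c1ccc(-c2ccc([C:2]([CH:5]=[C:1]=[O:10])=[O:7])cc2)nc1.[C-:4]#[O+:9]` you have to break two bonds, O7-C4 and C4-C1, and there is no new bond to draw between atoms that were apart. The step drawn here, read from left to right, is a loss of carbon monoxide from a furan-2,3-dione to an alpha-oxoketene.

What are you looking at on the left? The reactant, `[O:10]=[C:1]1[CH:5]=[C:2](c2ccc(-c3ccccn3)cc2)[O:7][C:4]1=[O:9]`, holds a five-membered ring of four carbons and one oxygen. Walk round it with me. O7 is the ring oxygen, bonded to C2 and to C4. C4 is a carbonyl carbon with O9 as its oxygen, and it is bonded to C1. C1 is a second carbonyl carbon, carrying O10. C1 is bonded to C5, and C5 carries one hydrogen and is double-bonded to C2. C2 is bonded to O7 as well. The two carbonyl carbons are therefore neighbours in the ring, and C4 is the one bonded to the ring oxygen.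

What sits on the reacting atoms? C2 carries the one substituent of the ring, a benzene ring. Para to C2 on that benzene ring stands a pyridine ring, joined through the carbon next to its nitrogen. C5 has its hydrogen, and C1 and C4 have their carbonyl oxygens.

And what do you get on the right? Cut O7-C4 and C4-C1, and C4 leaves with O9 as carbon monoxide, `[C-]#[O+]`. The ring is open, and what stays is the chain `O=C=CC(=O)c1ccc(-c2ccccn2)cc1`.

Now follow the bonds that stay but change. O7 stays on C2, and O7-C2 rises to a double bond, so C2 becomes a ketone carbon that holds the aryl group. C5-C2 drops to a single bond. C1-C5 rises to a double bond, so C1 ends up with double bonds to both C5 and O10, at the open end of the chain. C4-O9 goes from the double bond of the ring's carbonyl group to the triple bond of the small product.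

How far a bond has come means the share that it has made of its change in Wiberg bond order between the path's two ends; energies are electronic, at B3LYP-D3(BJ)/def2-SVP, in the gas phase, counted from the minimum at the reactant end of the path. The step has a barrier of 28.8 kcal/mol and a reaction energy of +19.7 kcal/mol. The saddle point in numbers: O7-C4 2.07 Å (bond order 0.25) and C4-C1 2.09 Å (bond order 0.35). 68%: so far, on the mean, the two breaking bonds have come at the saddle point; over 158 steps of the class, computed alike, the median is 69%, and the middle eight tenths run from 65% to 74%: this step lies inside that span. These steps split at their median reaction energy, +18.8 kcal/mol: the less uphill half has its saddle points at a median of 67%, the other half at 72%: in this class the bonds have come less far at the saddle points of the less uphill steps; this step is of the more uphill half. From class to class: of the 87 classes computed alike, the third whose median reaction energies are the most downhill (-107.9 kcal/mol to -31.5 kcal/mol) has its classes' saddle points at a median of 27%, the middle third 39%, the third at the uphill end (-9.5 kcal/mol to +39.7 kcal/mol) 51%; this step's class, at +18.8 kcal/mol, is of the last third; for related steps textbooks know this direction, the more downhill the earlier the saddle point, as the Hammond postulate. Of every 100 steps of this step's class 78 have the bond in O7-C4's place further along at the saddle point, 0 the one in C4-C1's place, and in 22 the two are level or no call can be made; in this step O7-C4 is the further along. Within 5 points of the median of this step's class: there lie eight of ten or more of its steps, and so much a next step of the class has to allow for; less far the less uphill that next step is. This step's reaction energy is better taken from ωB97M-V/def2-TZVP, which on the same geometries gives +12.6 kcal/mol. At ωB97M-V/def2-TZVP the median reaction energy for this step's class would be about +12 kcal/mol in place of +18.8 kcal/mol.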